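`C/[N+:1]([CH2-:5])=[CH:8]/C.C[C:3]#[C:9]Br`

Two bonds have to be made: C8-C9 forms and C5-C3 forms. Nothing has to be cut outright. The partners are `C/[N+:1]([CH2-:5])=[CH:8]/C` and `C[C:3]#[C:9]Br`, and the product is `C[N:1]1[CH2:5][C:3](C)=[C:9](Br)[C@H:8]1C`.

What can be read off the drawings? In the ylide, N1 carries the formal positive charge and a methyl group, C5 is the methylene end with the formal negative charge, and C8 is the carbon that bears one hydrogen and a methyl group. In the alkyne, C3 carries the methyl group and C9 the bromine atom. C8-N1 drops to a single bond, and the triple bond C9-C3 is drawn as a double bond in the product. The product ring holds N1, C5, C3, C9 and C8, five atoms as drawn, and the reacting atoms at the transition state form a ring of five atoms as well.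

Three questions are open. Where on the way does the transition state lie? How do the two new bonds stand relative to each other there? And how high is the climb?

Two conventions are needed to follow the path. On the energies, the level is B3LYP-D3(BJ)/def2-SVP in the gas phase and the energies are given in electronic energy, unless something else is named; a barrier is counted from the complex of the two partners. On the electronic measures, the charges are IAO charges and the bond orders are of Wiberg's kind, in the IAO basis.

Where is the top of the path? The thing to look at in the molecule is the pair of gaps between the ends of the ylide and the two alkyne carbons. In the calculation, at 24% of the stretch of the path in which the bonds change the electronic energy at B3LYP-D3(BJ)/def2-SVP in the gas phase is 5.0 kcal/mol above the complex of the two partners, with C8-C9 at 2.50 Å (bond order 0.18), C5-C3 at 2.68 Å (0.16). As for its position, judged by how far the bond changes have come, the transition state is early.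

Do the new bonds differ at that point? At the transition state, C8-C9 and C5-C3 are about equally far along. On the way the whole change is distributed, along the path the bonds change in one stage.

How high is the climb? The path's own top corresponds to a barrier of 5.0 kcal/mol in electronic energy above the complex of the two partners at B3LYP-D3(BJ)/def2-SVP in the gas phase. A single-point energy on the same geometries yields a barrier of 6.2 kcal/mol in electronic energy above the complex of the two partners at ωB97M-V/def2-TZVP//B3LYP-D3(BJ)/def2-SVP in the gas phase.

Where does each new bond reach its midpoint? For the bond at the bromine-bearing carbon, C8-C9 is half changed at 48% of the stretch of the path in which the bonds change. For the bond at the methylene end, C5-C3 is half changed at 55% of that stretch.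

What remains to look at is the product end, where the ring is closing and the same two contacts are again the thing to watch. There, at 96% of the stretch of the path in which the bonds change the electronic energy at B3LYP-D3(BJ)/def2-SVP in the gas phase is 62.0 kcal/mol below the complex of the two partners, with C8-C9 at 1.57 Å (bond order 0.95), C5-C3 at 1.67 Å (0.91).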